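What is the barrier of the step `C1C[N+:7]([O-:8])=[CH:3]C1.C[C:9]#[C:6]C1CCC1>>C[C:9]1=[C:6](C2CCC2)[C@H:3]2CCC[N:7]2[O:8]1`, and which numbers can be quoted for it?

In `[O-:8][N+:7]1=[CH:3]CCC1`, O8 sits on N7, C3 is double-bonded to N7, and these atoms lie in a five-membered ring with three methylene groups. N7 bears the positive formal charge and O8 the negative one. In the alkyne `C[C:9]#[C:6]C1CCC1`, C9 carries a methyl group and C6 a cyclobutyl group. Two bonds form, C3-C6 and O8-C9. C3-N7 drops to a single bond, and C6-C9 is drawn double in the product. As drawn, from left to right, this step is a 1,3-dipolar cycloaddition of a nitrone to an alkyne.

From these structures one would expect only a moderate match of the frontier orbitals, because neither methyl nor cyclobutyl should offer conjugation or strong polarisation. The forecaster reasoned that the cyclobutyl group near C3 would raise the barrier somewhat. The forecaster judged that trading two pi bonds for two new single bonds would make the step exothermic; it reasoned that the fused ring and the weak nitrogen-oxygen bond would temper that gain.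

Unless something else is named, an energy here is an electronic energy at ωB97M-V/def2-TZVP on geometries from B3LYP-D3(BJ)/def2-SVP in the gas phase and a barrier is counted from the separated molecules. The calculation places the saddle point at a barrier of 14.2 kcal/mol in electronic energy above the separated molecules at ωB97M-V/def2-TZVP//B3LYP-D3(BJ)/def2-SVP in the gas phase. As to this climb, the blind forecast of 16.0 kcal/mol for the barrier in electronic energy above the separated molecules at ωB97M-V/def2-TZVP//B3LYP-D3(BJ)/def2-SVP in the gas phase came out 1.8 kcal/mol too high, which counts as a hit.

The kind of energy comes next. Zero-point energy brings a barrier of 15.3 kcal/mol in electronic energy with zero-point energy above the separated molecules at ωB97M-V/def2-TZVP//B3LYP-D3(BJ)/def2-SVP in the gas phase. Enthalpy gives a barrier of 14.8 kcal/mol in enthalpy above the separated molecules at ωB97M-V/def2-TZVP//B3LYP-D3(BJ)/def2-SVP in the gas phase. Free energy brings a barrier of 28.7 kcal/mol in free energy (harmonic, 1 atm) above the separated molecules at ωB97M-V/def2-TZVP//B3LYP-D3(BJ)/def2-SVP in the gas phase. With the low modes treated after Grimme, the saddle point stands at a barrier of 29.0 kcal/mol in free energy (low modes after Grimme, 1 atm) above the separated molecules at ωB97M-V/def2-TZVP//B3LYP-D3(BJ)/def2-SVP in the gas phase.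

A standard state names the pressure or the concentration to which each molecule is referred when its free energy is counted. On the concentration scale, the harmonic treatment gives a barrier of 26.8 kcal/mol in free energy (harmonic, 1 M) above the separated molecules at ωB97M-V/def2-TZVP//B3LYP-D3(BJ)/def2-SVP in the gas phase. The Grimme treatment on that scale gives a barrier of 27.1 kcal/mol in free energy (low modes after Grimme, 1 M) above the separated molecules at ωB97M-V/def2-TZVP//B3LYP-D3(BJ)/def2-SVP in the gas phase.

From where is the climb counted? The minimum at the reactant end of the path is the complex of the two partners, a starting point of its own. Counted from it, the calculation finds a barrier of 20.5 kcal/mol in electronic energy above the complex of the two partners at ωB97M-V/def2-TZVP//B3LYP-D3(BJ)/def2-SVP in the gas phase. Free energy from the same start gives a barrier of 23.5 kcal/mol in free energy (harmonic, 1 atm) above the complex of the two partners at ωB97M-V/def2-TZVP//B3LYP-D3(BJ)/def2-SVP in the gas phase. Counted from the complex of the two partners the barrier in electronic energy at B3LYP-D3(BJ)/def2-SVP in the gas phase is 8.3 kcal/mol higher than counted from the separated molecules. One caution: in a basis of this size each partner borrows the other's basis functions once the two are close, which lowers the complex and the transition state by a few kcal/mol against the separated molecules (basis-set superposition).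

The step leads to the fused product `CC1=C(C2CCC2)[C@H]2CCCN2O1`. The path ends with a -41.5 kcal/mol reaction energy in electronic energy between the minima at the two ends of the path at ωB97M-V/def2-TZVP//B3LYP-D3(BJ)/def2-SVP in the gas phase. The same two minima give a -37.7 kcal/mol reaction energy in electronic energy between the minima at the two ends of the path at B3LYP-D3(BJ)/def2-SVP in the gas phase. The two sides as separate molecules give a -49.2 kcal/mol reaction energy in electronic energy between the separate, relaxed molecules of the two sides at ωB97M-V/def2-TZVP//B3LYP-D3(BJ)/def2-SVP in the gas phase. The blind forecast of -45.0 kcal/mol for the reaction energy in electronic energy between the separate, relaxed molecules of the two sides at ωB97M-V/def2-TZVP//B3LYP-D3(BJ)/def2-SVP in the gas phase came out 4.2 kcal/mol too high.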